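I start from the bond that has to break and the double bonds that have to be made in `COc1ccc([C:6]2=[CH:7][C:8](=O)[C@@H:4]2Cl)cc1>>COc1ccc(/[C:6]([CH:7]=[C:8]=O)=[CH:4]\Cl)cc1`. C8-C4 is the bond that breaks. No bond forms between atoms that were unbonded. C8-C7 rises to a double bond. C6-C4 rises to a double bond. C7-C6 drops to a single bond. I check each of them against the drawing. On the left, C6 and C7 share the double bond, and C8 and C7 share a single bond. On the right, C7 and C8 share a double bond, and C6 and C4 share another.

Now the substituents, atom by atom. C8 carries the carbonyl oxygen on both sides of the arrow. C4 carries the chlorine and one hydrogen on both sides. C6 carries the methoxyphenyl group. C7 carries one hydrogen. The reactant holds a four-membered ring. The product keeps the benzene ring and has lost the four-membered ring. On the left, C4 is a stereocentre with four different neighbours. On the right, C4 has three neighbours. On the right, C8 has two double bonds, one to C7 and one to oxygen. I can name the step now. As drawn, from left to right, this step is an electrocyclic ring opening of a cyclobutenone to a vinylketene.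

That settles the drawing. I want the energy along the path next, and I need my scale for it. The level is B3LYP-D3(BJ)/def2-SVP in the gas phase and the energies are given in electronic energy, unless something else is named; a barrier is counted from the minimum at the reactant end of the path. Bond orders are Wiberg bond orders in the IAO basis. Along the path the bonds change in one stage.

I fix my eye on C8-C4, the bond that breaks. In the calculation, at 24% of the stretch of the path in which the bonds change the electronic energy at B3LYP-D3(BJ)/def2-SVP in the gas phase is 12.1 kcal/mol above the minimum at the reactant end of the path, with C8-C4 at 1.69 Å (bond order 0.81). At what point is C8-C4 half changed? C8-C4 is half changed at 60% of the stretch of the path in which the bonds change. Where does the transition state lie? The transition state lies at 66% of that stretch. Judged by how far the bond changes have come, the transition state is late. How high is the barrier? The climb comes out as a barrier of 23.6 kcal/mol at B3LYP-D3(BJ)/def2-SVP in the gas phase, in electronic energy, above the minimum at the reactant end of the path. Beside it stands a barrier of 26.5 kcal/mol at ωB97M-V/def2-TZVP//B3LYP-D3(BJ)/def2-SVP in the gas phase, in electronic energy, above the minimum at the reactant end of the path.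

Then I return to C8-C4. Here, at 99% of the stretch of the path in which the bonds change the electronic energy at B3LYP-D3(BJ)/def2-SVP in the gas phase is 15.2 kcal/mol above the minimum at the reactant end of the path, with C8-C4 at 2.49 Å (bond order 0.09). From the point at 99% of that stretch the energy has 10.6 kcal/mol yet to fall to the minimum at the product end of the path. The step comes with a reaction energy of 4.6 kcal/mol at B3LYP-D3(BJ)/def2-SVP in the gas phase, in electronic energy, between the minima at the two ends of the path.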